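`O=[C:3]1[CH:7]=[C:2](c2ccccn2)[CH2:4]1`

As drawn, a carbonyl group sits on C3 and a pyridine ring on C2 in the step `O=[C:3]1[CH:7]=[C:2](c2ccccn2)[CH2:4]1>>O=[C:3]=[CH:7][C:2](c1ccccn1)=[CH2:4]`. The step drawn here, read from left to right, is an electrocyclic ring opening of a cyclobutenone to a vinylketene. The molecule on the left is a four-membered carbon ring whose members run C3, C7, C2, C4 and back to C3. Its ring double bond joins C7 and C2, C7 carries one hydrogen, and C4 is a methylene carbon lying between C2 and C3. The pyridine ring is attached to C2 through the carbon next to its nitrogen. The molecule on the right is an open chain of the same four carbons, with the oxygen at one end and a methylene end at the other. Along that chain the atoms run oxygen, C3, C7, C2, C4. C3-C4 breaks, and that is the one bond gone between two atoms. No pair of atoms that stands apart on the left is bonded on the right. C3-C7 rises to a double bond, which gives C3 two double bonds, one to oxygen and one to C7. C7-C2 drops to a single bond. C2-C4 rises to a double bond. The two levels differ in how the energy is computed, not in the structures: the geometries are those of B3LYP-D3(BJ)/def2-SVP; all energies are electronic energies in the gas phase; a reaction energy is the difference between the reactant and the product, each at its lowest located minimum. From B3LYP-D3(BJ)/def2-SVP to B3LYP-D3(BJ)/def2-TZVP this step's reaction energy goes from -0.1 kcal/mol to -1.9 kcal/mol; the shift is -1.8 kcal/mol. Within the class, over 919 counted steps, the shift has its median at -1.8 kcal/mol; -2.9 kcal/mol to -0.7 kcal/mol holds eight of ten; this step, one of those counted, lies inside that span. For a further step of this class, take 1.8 kcal/mol off its reaction energy at B3LYP-D3(BJ)/def2-SVP to estimate the one at B3LYP-D3(BJ)/def2-TZVP; 1.1 kcal/mol is the margin, that span's farthest reach from its median; it is the shift's spread that the margin measures: how near either level comes to the true value is another matter. Worked on this step, -0.1 kcal/mol less 1.8 kcal/mol makes -1.9 kcal/mol: the value at B3LYP-D3(BJ)/def2-TZVP, to the tenth.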